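One bond to make and one to break define `C[O:2][C:4][CH2:5]C(F)(F)F>>C[O:2]/[CH:4]=[CH:5]\C(F)(F)F`: H5-C4 forms and H5-C5 breaks. As drawn, from left to right, this step is a 1,2-shift of hydrogen in a singlet carbene. As drawn, C4 is bonded to O2 of the methoxy group and to C5, and it bears no hydrogen; C5 bears H5, a second hydrogen and the trifluoromethyl group. The methoxy oxygen therefore stands on the carbon that receives the hydrogen, and the trifluoromethyl group on the carbon that gives it up. In the product, C5-C4 rises to a double bond. O2-C4 is drawn single on both sides, so the drawing alone leaves that bond an open matter.

Several questions follow from these structures. Where does H5 stand at the transition state, between its old carbon and its new one? What happens meanwhile to the two bonds of C4 to its heavy neighbours? Which atoms take up charge as the hydrogen travels? How high is the climb, and where does the step end?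

The saddle point has a single imaginary frequency of 1505i cm-1 and shows 1.34 Å for H5-C4 and 1.32 Å for H5-C5 at the transition state. The reference points are H5-C5 measuring 1.11 Å at the reactant end of the path and H5-C4 measuring 1.09 Å at the product end of the path. Lengths are one measure of progress, and electron sharing is another. By bond order is meant the Wiberg bond order in the IAO basis, by charge the IAO charge, at B3LYP-D3(BJ)/def2-SVP. Here the calculation finds a bond order of 0.42 for H5-C4 at the transition state and a bond order of 0.47 for H5-C5. H5-C4 has covered 44% of the way to its product bond order, and H5-C5 has covered 48% of the way to its product bond order. On average the two forming and breaking bonds stand at 46% of their change in bond order, and the saddle point is central. Along the reaction coordinate, the path has a single stage. The heavy-atom skeleton around the moving hydrogen shows a bond order of 1.42 for C5-C4 at the transition state and a bond order of 1.28 for O2-C4.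

Now the charges, each taken at both points. Beside C4 with a charge of 0.00 e at the reactant end of the path stands C4 with a charge of -0.06 e at the transition state. The carbon losing the hydrogen sets C5 with a charge of -0.36 e at the reactant end of the path beside C5 with a charge of -0.29 e at the transition state. For the migrating atom the pair is H5 with a charge of 0.19 e at the reactant end of the path and H5 with a charge of 0.25 e at the transition state.

That leaves the cost of the move. Barriers are counted from the minimum at the reactant end of the path; unless something else is named they are given in free energy (low modes after Grimme, 1 atm), in the gas phase, at ωB97M-V/def2-TZVP//B3LYP-D3(BJ)/def2-SVP. The calculation gives a 22.9 kcal/mol barrier in free energy (low modes after Grimme, 1 atm) above the minimum at the reactant end of the path at ωB97M-V/def2-TZVP//B3LYP-D3(BJ)/def2-SVP in the gas phase. Does a continuum model alter the height? Going from the gas phase to the SMD (solvation model based on density) continuum model of acetonitrile at B3LYP-D3(BJ)/def2-SVP, in electronic energy, moves the barrier, counted from the minimum at the reactant end of the path, by 0.8 kcal/mol, which counts as about the same. The step closes with a reaction energy in free energy (low modes after Grimme, 1 atm) between the minima at the two ends of the path at ωB97M-V/def2-TZVP//B3LYP-D3(BJ)/def2-SVP in the gas phase that comes to -47.3 kcal/mol.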